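`N[CH:1]1[NH:5][NH:9][CH2:4][CH2:3]1`

A: Begin with the ring of reacting atoms: C1, N5, N9, C4 and C3. In `N[CH:1]1[NH:5][NH:9][CH2:4][CH2:3]1` these five atoms are the ring itself, a saturated ring with two neighbouring nitrogens, and C1 carries an amino group outside it.

B: And the products?

A: Two fragments, `[H]/[N:5]=[NH+:9]/[CH2-:4]` and `N[CH:1]=[CH2:3]`. The whole change is `N[CH:1]1[NH:5][NH:9][CH2:4][CH2:3]1>>[H]/[N:5]=[NH+:9]/[CH2-:4].N[CH:1]=[CH2:3]`. C4-C3 breaks and C1-N5 breaks. The ring then falls into a fragment of three atoms, N5, N9 and C4, and a fragment of two atoms, C1 and C3, which keeps the amino group.

B: What about the bonds that stay inside the fragments?

A: C1-C3 rises to a double bond, as the drawing of the alkene fragment shows. N5-N9 rises to a double bond as well in the drawn three-atom fragment, which has a positive formal charge on N9 and a negative one on C4.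

B: Then the open questions are plain. Where along the path does the transition state lie? How long are the two breaking bonds there, and what is left of their bond order? How high is the climb? Does the path have an intermediate?

A: Two conventions are needed. On the bonds, bond orders are Wiberg bond orders in the IAO basis. On the energies, the level is B3LYP-D3(BJ)/def2-SVP in the gas phase and the energies are given in electronic energy, unless something else is named; a barrier is counted from the minimum at the reactant end of the path.

B: Start at the reactant end. Where do C4-C3 and C1-N5 stand there?

A: In the optimised path, at 2% of the stretch of the path in which the bonds change the electronic energy at B3LYP-D3(BJ)/def2-SVP in the gas phase is 6.4 kcal/mol above the minimum at the reactant end of the path, with C4-C3 at 1.60 Å (bond order 0.96), C1-N5 at 1.64 Å (0.90).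

B: Next I want the saddle point. Where is it?

A: In the calculation the transition state comes at 58% of the stretch of the path in which the bonds change.

B: And the same two ring bonds at that place?

A: Both distances and both bond orders can be read there: at 58% of the stretch of the path in which the bonds change the electronic energy at B3LYP-D3(BJ)/def2-SVP in the gas phase is 51.5 kcal/mol above the minimum at the reactant end of the path, with C4-C3 at 2.27 Å (bond order 0.35), C1-N5 at 2.33 Å (0.29).

B: How does the calculation grade that position?

A: Judged by how far the bond changes have come, the transition state is late.

B: For each bond, where is the midpoint of its change?

A: For the carbon-carbon bond, C4-C3 is half changed at 50% of the stretch of the path in which the bonds change. For the carbon-nitrogen bond, C1-N5 is half changed at 42% of that stretch.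

B: Is there a resting place anywhere between the ring and the two fragments?

A: The path runs in one stage.

B: Let me see the far end of the stretch too. What remains between the two fragments there?

A: For the two fragments, at 100% of the stretch of the path in which the bonds change the electronic energy at B3LYP-D3(BJ)/def2-SVP in the gas phase is 43.5 kcal/mol above the minimum at the reactant end of the path, with C4-C3 at 2.86 Å (bond order 0.05), C1-N5 at 2.74 Å (0.05).

B: That leaves the height of the climb as a barrier.

A: The path's own value is a 51.5 kcal/mol barrier in electronic energy above the minimum at the reactant end of the path at B3LYP-D3(BJ)/def2-SVP in the gas phase.

B: And with the second functional on the same geometries?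

A: The single-point energies yield a 60.3 kcal/mol barrier in electronic energy above the minimum at the reactant end of the path at ωB97M-V/def2-TZVP//B3LYP-D3(BJ)/def2-SVP in the gas phase.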